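Read the groups on the reacting atoms off the drawing: `C[C:1]#[N+:7][CH-:8]/[CH:3]=[C:2](/c1ccccc1Cl)[CH3:10]>>C/[CH:1]=[N:7]/[CH:8]=[CH:3]\[C:2](c1ccccc1Cl)=[CH2:10]`. As drawn, from left to right, this step is a [1,6] shift of hydrogen from a methyl group, cis to the dipole on the far carbon of the vinyl group, to the nitrile carbon of a C-vinyl nitrile ylide, giving a 2-azatriene. On the left, the nitrile carbon C1 carries a methyl group and a triple bond to N7, which bears the formal positive charge. N7 is joined to C8, a carbon with one hydrogen and the formal negative charge. C8 is bonded to C3, and C3 has a double bond to C2. C2 carries an ortho-chlorophenyl ring and the methyl carbon C10, whose three hydrogens include H10, the one that moves. The chlorine stands on the ring carbon next to the one bonded to C2. H10-C10 breaks and H10-C1 forms. C10-C2 rises to a double bond, C2-C3 drops to a single bond, and C3-C8 rises to a double bond. The product `[CH2:10]=[C:2](/[CH:3]=[CH:8]\[N:7]=[CH:1]\C)c1ccccc1Cl` has no formal charges: C10 is now a methylene end, and C1 bears the former H10 beside its methyl group, with a double bond to N7. The geometries come from B3LYP-D3(BJ)/def2-SVP; the barriers, electronic energies in the gas phase, count from the reactant at its lowest located minimum. This step's barrier reads 11.8 kcal/mol at B3LYP-D3(BJ)/def2-SVP and 13.6 kcal/mol at B3LYP-D3(BJ)/def2-TZVP, a move by +1.8 kcal/mol. In its class 166 steps are computed alike, median move +1.4 kcal/mol; eight of ten of those steps lie between +1.1 kcal/mol and +1.7 kcal/mol: this step lies over the upper end of that span. What carries over to a next step computed alike is the barrier at B3LYP-D3(BJ)/def2-SVP plus the class's median, with an allowance of 0.3 kcal/mol, as an estimate of the barrier at B3LYP-D3(BJ)/def2-TZVP: in eight of ten cases or more a counted step stayed within the allowance. Taken as it is, this step's barrier at B3LYP-D3(BJ)/def2-SVP misses the one at B3LYP-D3(BJ)/def2-TZVP by 1.8 kcal/mol; once the median is added the distance is 0.4 kcal/mol (the sum: 13.2 kcal/mol): outside the allowance. This step is one of the 166 steps counted.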